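The bonds that have to be made, and those that are lost, are read by their atom labels from the reaction as drawn: `C[Si](C)(C)[C:1]([CH:2]=[CH2:5])=[CH2:6].N#C[C:9]#[C:7]C#N>>C[Si](C)(C)[C:1]1=[CH:2][CH2:5][C:9](C#N)=[C:7](C#N)[CH2:6]1`. The step drawn here, read from left to right, is a Diels-Alder reaction with an alkyne as the dienophile. The left side holds two molecules. One is a diene with the four-carbon chain C6, C1, C2, C5, in which the double bonds C1-C6 and C5-C2 are joined through the single bond C2-C1. The other is dicyanoacetylene, whose triple bond joins C9 and C7. The right side holds one molecule, a six-membered carbon ring that runs through C1, C2, C5, C9, C7 and C6 and closes back on C1. Two bonds form, C5-C9 and C6-C7, and each links an end of the diene chain to a carbon of the alkyne. C1-C6 and C5-C2 each drop to a single bond. C2-C1 rises to a double bond. C9-C7, a triple bond on the left, drops to a double bond on the right. C5 and C6 are methylene ends on the left and ring methylene groups on the right. C9 and C7 each bear a cyano group. C1 bears the trimethylsilyl group, and C2 bears one hydrogen. All energies are electronic energies in the gas phase; both levels are run on one set of geometries, from B3LYP-D3(BJ)/def2-SVP; by reaction energy is meant the difference between the separate, relaxed molecules of the two sides. This step's reaction energy is -69.7 kcal/mol at B3LYP-D3(BJ)/def2-SVP and -64.5 kcal/mol at B3LYP-D3(BJ)/def2-TZVP: the reaction energy shifts by +5.2 kcal/mol. For this class (121 counted steps), shifts run from +4.9 kcal/mol to +8.3 kcal/mol in eight cases of ten, with a median of +5.7 kcal/mol; among those counted, this step lies inside that span. With a further step of this class in hand, add 5.7 kcal/mol to the value at B3LYP-D3(BJ)/def2-SVP, and the result estimates that step's reaction energy at B3LYP-D3(BJ)/def2-TZVP, with a margin of 2.6 kcal/mol, as far as that span reaches from the median; what the margin covers is the shift's spread among the counted steps, not the error of either level. Worked on this step, -69.7 kcal/mol plus 5.7 kcal/mol makes -64.0 kcal/mol, against -64.5 kcal/mol at B3LYP-D3(BJ)/def2-TZVP, a gap of 0.5 kcal/mol, inside the margin.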